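Read the drawing `C[CH:8](O)[O:1][C:9](=O)O>>C[C:8](O)=[O:1].O=[CH:9]O` from the reacting atoms outward: C8 bears a methyl group, a hydroxyl group, H8 and O1, and O1 links it to C9, which bears a carbonyl oxygen and a second hydroxyl group. In this step a carbon-hydrogen bond forms, a carbon-hydrogen bond breaks, a carbon-oxygen bond breaks and a carbon-oxygen single bond becomes a double bond; the steps of its class, steps that start from one molecule, taken from two public data sets and computed anew, all share this pattern of bonds between the same elements. In the steps of one class the same bonds change and the same ones share an atom; the members have at most 9 non-hydrogen atoms.

The reactant is a monoester of carbonic acid, and its alcohol part is a hemiacetal carbon: C8 holds two oxygens, the hydroxyl oxygen and the bridging O1. C9 is a carbonate carbon, with three oxygens and no hydrogen. The two carbons share no direct bond, and O1 is the one atom between them. H8 is the one hydrogen on C8. The C8-H8 bond breaks and the C9-O1 bond breaks, while the C9-H8 bond forms in the same step. The C8-O1 bond rises to a double bond. At the saddle point, C8, H8, C9 and O1 form a ring of four atoms. The bridge at O1 is cut, so one molecule gives two. The products are acetic acid, in which O1 is now the carbonyl oxygen on C8, and formic acid, in which H8 is the new hydrogen on C9.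

B3LYP-D3(BJ)/def2-SVP for energies, geometries and harmonic frequencies alike, an ideal gas at 298.15 K and 1 atm; in this class one molecule passes through the saddle point, and barriers count from the minimum at the reactant end of the path. A free energy of activation holds more than the electronic barrier: the changes in zero-point energy and thermal enthalpy, and the entropy change times minus the temperature. In free energy the barrier of this step reads 69.3 kcal/mol, in electronic energy 73.2 kcal/mol: they differ by the correction, -3.9 kcal/mol. Counted over 63 of the class's steps, the correction has a median of -4.1 kcal/mol; the middle four fifths reach from -5.7 kcal/mol to -2.8 kcal/mol; the step told here lies inside that range. With only the electronic barrier of a further step in hand: take off 4.1 kcal/mol, keep 1.6 kcal/mol as margin; at least four of five counted steps lay inside. On this step the rule predicts 69.1 kcal/mol, the calculation finds 69.3 kcal/mol, 0.2 kcal/mol away, inside the margin.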